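Which groups sit on or next to the reacting atoms of `CC(C)O/C=[C:3]1\[CH2:1][C:9](=O)[O:8]1>>CC(C)OC=[C:3]=[O:8].O=[C:9]=[CH2:1]`? C3 carries an exocyclic double bond to a methine carbon, and that carbon bears the isopropoxy group through its ether oxygen. C1 is a methylene carbon with two hydrogens and links C3 to C9. C9 is a carbonyl carbon, and O8, the ring oxygen, links C9 back to C3.

As drawn, from left to right, this step is a [2+2] cycloreversion of a 4-alkylidene beta-lactone to two ketenes.

What is the reactant? It is `CC(C)O/C=[C:3]1\[CH2:1][C:9](=O)[O:8]1`, a lactone whose ring is four-membered.

Which bonds are gone on the product side? C1-C3 breaks and C9-O8 breaks, and the ring opens.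

Which bonds are new? No new connection between atoms appears. C1-C9 rises to a double bond, and O8-C3 rises to a double bond.

Which product holds which atoms? One product is `CC(C)OC=[C:3]=[O:8]`, a ketene with C3 as its central carbon, doubly bonded to O8 and to the carbon that bears the isopropoxy group. The other is `O=[C:9]=[CH2:1]`, ketene itself, with C9 as its central carbon, doubly bonded to the carbonyl oxygen and to C1, a methylene end.

A reaction energy is the difference between the separate, relaxed molecules of the two sides; the energies are electronic, in the gas phase; one set of geometries, optimised at B3LYP-D3(BJ)/def2-SVP, serves both levels. This step's reaction energy reads 35.3 kcal/mol at M06-2X/def2-TZVP and 36.3 kcal/mol at ωB97M-V/def2-TZVP; that is a shift of +1.0 kcal/mol. In this class, with 54 steps counted, the median shift is +1.3 kcal/mol, with eight of ten between +0.9 kcal/mol and +2.4 kcal/mol; this step, one of those counted, lies inside that span. For a further step of this class, add 1.3 kcal/mol to the value at M06-2X/def2-TZVP, and the result estimates that step's reaction energy at ωB97M-V/def2-TZVP, give or take 1.1 kcal/mol, that span's farthest reach from its median; it is the shift's spread that the margin measures: how near either level comes to the true value is another matter. On this step: 35.3 kcal/mol plus 1.3 kcal/mol gives 36.6 kcal/mol; the value computed at ωB97M-V/def2-TZVP is 36.3 kcal/mol, 0.3 kcal/mol away, inside the margin.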